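What the forecaster could see in this case was the drawn structures and the bonds that change, and what it could not see was any number of the calculation. The reaction before it was `CC(C)(C)O[C@:6](Oc1ccccc1)([N@H+:3]1C[C@@H](CNC(=O)c2cscn2)C[C@H]1C(=O)N1CCSC1)[O-:8].[O:10]=[c:9]1[nH:11]cccc1>>[OH:8][C@@:6](Oc1ccccc1)([N:3]1C[C@@H](CNC(=O)c2ncsc2)C[C@H]1C(N1CCSC1)=O)OC(C)(C)C.c1[c:9]([OH:10])[n:11]ccc1`. As drawn, the step is a proton relay via 2-pyridone which converts a zwitterionic tetrahedral adduct into the neutral form.

In the substrate, C6 carries a tert-butoxy group, a phenoxy group, O8 and the ring nitrogen N3. O8 bears a negative formal charge, while N3 bears a positive formal charge and the hydrogen H3. In the pyridone, N11 bears H11, and C9 bears the carbonyl oxygen O10. Two bonds form, O8-H11 and H3-O10, and two break, N3-H3 and N11-H11. In the products, O8 bears the former H11, O10 bears the former H3, and the formal charges on N3 and O8 are gone.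

The forecaster reasoned that the separated charges on N3 and O8 of the adduct would be poorly stabilised, and that removing them should release a great deal of energy. It reasoned that only a small reorganisation of heavy atoms would be needed. The forecaster argued that zero-point loss in the moving protons would erase much of any small electronic barrier. The forecaster concluded with a single figure for the barrier. For the geometry, the forecaster judged the alkoxide to be the strongest driver, so it expected H11 to lead. N11-H11 should be clearly stretched at the saddle point. N3-H3 should be stretched less than N11-H11. The forecaster reasoned that the strong contact between H3 and the carbonyl oxygen would lengthen that bond as well.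

A neural network potential named OrbMol v2 produced structures and energies. The measure is gas-phase free energy (low modes treated after Grimme, 298 K, 1 atm), from the path's first minimum, unless said otherwise; in that minimum the molecules lie together as one complex.

The calculation arrives at a 2.6 kcal/mol barrier. The blind guess of 3.0 kcal/mol for the barrier lay 0.4 kcal/mol too high. This step carries a reaction energy that comes to -1.0 kcal/mol between the two end minima, with the products together as one complex. At this level, and between these minima, the step releases less energy than the forecaster expected. The path started from a single starting conformer.

Now the geometry, beginning with the two forming bonds. At the transition state, O8-H11 at the transition state, 1.14 Å, is shorter than H3-O10, 1.40 Å. For comparison, the calculation finds O8-H11 at 1.00 Å at the end of the path and an H3-O10 distance of 1.00 Å at the path's product end. Bond orders are Wiberg's, taken from GFN2-xTB. The two forming bonds stand at a bond order of 0.52 for O8-H11 in the transition state and a bond order of 0.26 for H3-O10. The two breaking bonds stand at a bond order of 0.62 for N3-H3 and a bond order of 0.34 for N11-H11. Among the carbon-oxygen bonds there are a bond order of 1.12 for C6-O8 and a bond order of 1.36 for O10-C9.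

The lengths of the breaking bonds come last. For these two the computation yields N3-H3 measuring 1.05 Å in the path's first minimum and an N11-H11 distance of 1.05 Å at the path's reactant end. On the substrate side comes an N3-H3 distance of 1.14 Å in the transition structure. The forecast of 1.13 Å for N3-H3 proved 0.01 Å too short. The pyridone side has N11-H11 measuring 1.37 Å at the transition state. The guess of 1.22 Å for N11-H11 turned out 0.15 Å too short. The potential approximates ωB97M-V in def2-TZVPD. To agree with DFT on like steps, the energy of the saddle point was lowered by three tenths of a kcal/mol.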